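The step as drawn: `C[c:8]1[cH:6][c:9](O)[nH][c:3]1C>>C[C:8]1=[CH:6][C:9]2(O)N[C:3]12C`. The steps classed with this one are steps that start from one molecule, taken from two public data sets and computed anew; they share one pattern of bonds with it: a carbon-carbon bond forms, an aromatic carbon-carbon bond becomes a double bond, two aromatic carbon-carbon bonds become single bonds and two aromatic carbon-nitrogen bonds become single bonds. The class takes in which changing bonds share an atom and leaves out all else in a structure; in size the members go up to 9 non-hydrogen atoms.

The one bond to make is C9-C3, and no bond has to be broken outright. C9-C6 drops to a single bond, C3-C8 drops to a single bond, and C8-C6 rises to a double bond. The reactant is a pyrrole, a five-membered ring of four carbons and one nitrogen, and the nitrogen carries a hydrogen. C9 and C3 are the two ring carbons bonded to that nitrogen: C9 bears a hydroxyl group and C3 bears a methyl group. C6 stands next to C9 and bears a hydrogen. C8 lies between C6 and C3 and bears a methyl group. The new bond joins the two neighbours of the nitrogen across the ring. The product has two rings fused along C9-C3: a three-membered ring of C9, the nitrogen and C3, and a four-membered ring of C9, C6, C8 and C3. C9 and C3 now each have four single bonds, with the hydroxyl group on C9 and the methyl group on C3. C8, with its methyl group, and C6, with its hydrogen, are the two ends of the double bond.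

The two barriers told here count from the minimum at the reactant end of the path; in this class one molecule passes through the saddle point; all at B3LYP-D3(BJ)/def2-SVP in the gas phase, the geometries and harmonic frequencies too. Vibrations keep half a quantum each even at absolute zero: the zero-point energy; its change on the way to the saddle point goes into the barrier. This step has an electronic barrier of 95.1 kcal/mol; with zero-point energy it stands at 92.6 kcal/mol: a correction of -2.5 kcal/mol. Over 58 counted steps of the class: a median correction of -2.4 kcal/mol, -2.9 kcal/mol to -1.6 kcal/mol for four in five; this step's correction lies inside that range. A margin of 0.8 kcal/mol around the electronic barrier less 2.4 kcal/mol took in at least four in five of these steps: keep it for a further step. Checked on this step itself: 92.7 kcal/mol from the rule, 92.6 kcal/mol from the calculation, a distance of 0.1 kcal/mol, inside the margin.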